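`C/[CH:7]=[CH:4]/[CH:1]=[CH2:8].Clc1ccc(C[CH:5]=[O:6])cc1`

Look at the ring of six reacting atoms at the saddle point: C7, C4, C1 and C8 come from the one molecule, C5 and O6 from the other. Here is the step as drawn, with those labels on the atoms: `C/[CH:7]=[CH:4]/[CH:1]=[CH2:8].Clc1ccc(C[CH:5]=[O:6])cc1>>C[C@H:7]1[CH:4]=[CH:1][CH2:8][C@@H:5](Cc2ccc(Cl)cc2)[O:6]1`. The step drawn here, read from left to right, is a hetero-Diels-Alder reaction of a diene with a heterodienophile.

What can you read off the two sides? Take the left side. The chain carries a methyl group on C7 and ends in a methylene at C8. The second molecule brings its carbon-oxygen double bond, C5-O6, and C5 carries the chlorobenzyl group. Now the right side. C8-C5 forms, and C7-O6 forms. Which other bonds change? C1-C4 rises to a double bond. C8-C1 drops to a single bond, C4-C7 drops to a single bond and C5-O6 drops to a single bond. Count round the product and you find a ring of six atoms, five carbons and one oxygen, with the methyl group on C7 and the chlorobenzyl group on C5.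

Where does the geometry come from? The saddle point and the minima on both sides were optimised at B3LYP-D3(BJ)/def2-SVP, and every other level you meet today is a single point on those geometries. That leaves you with open questions. How high is the barrier? What does each level give for it, and what for the reaction energy? Which way does each level shift the barrier, and by how much? The setting, unless another is named: electronic energy, B3LYP-D3(BJ)/def2-SVP, the gas phase, with a barrier measured from the separated molecules.

Now the barrier itself, level by level. In the calculation, the barrier in electronic energy above the separated molecules in the gas phase, always with the saddle point and the minima on both sides as optimised at B3LYP-D3(BJ)/def2-SVP, comes to 13.9 kcal/mol at B3LYP-D3(BJ)/def2-SVP, 16.5 kcal/mol at M06-2X/6-31G(d), 20.5 kcal/mol at M06-2X/def2-TZVP, 15.5 kcal/mol at PBE0-D3(BJ)/def2-TZVP, 18.8 kcal/mol at ωB97X-D/6-311+G(d,p) and 21.0 kcal/mol at ωB97X-D/def2-TZVP.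

Turn to the other end of the path. What does the step come to overall? The geometry's own level gives a reaction energy of -28.9 kcal/mol in electronic energy between the separate, relaxed molecules of the two sides at B3LYP-D3(BJ)/def2-SVP in the gas phase. Next stand a reaction energy of -35.6 kcal/mol in electronic energy between the separate, relaxed molecules of the two sides at M06-2X/6-31G(d)//B3LYP-D3(BJ)/def2-SVP in the gas phase and a reaction energy of -29.7 kcal/mol in electronic energy between the separate, relaxed molecules of the two sides at M06-2X/def2-TZVP//B3LYP-D3(BJ)/def2-SVP in the gas phase. Then comes a reaction energy of -31.8 kcal/mol in electronic energy between the separate, relaxed molecules of the two sides at PBE0-D3(BJ)/def2-TZVP//B3LYP-D3(BJ)/def2-SVP in the gas phase. The remaining pair of levels brings a reaction energy of -29.5 kcal/mol in electronic energy between the separate, relaxed molecules of the two sides at ωB97X-D/6-311+G(d,p)//B3LYP-D3(BJ)/def2-SVP in the gas phase and a reaction energy of -28.2 kcal/mol in electronic energy between the separate, relaxed molecules of the two sides at ωB97X-D/def2-TZVP//B3LYP-D3(BJ)/def2-SVP in the gas phase.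

How far does each level stand from the geometry's own? Go through them in the same order. Begin with the level you met next to it, where set against B3LYP-D3(BJ)/def2-SVP, M06-2X/6-31G(d)//B3LYP-D3(BJ)/def2-SVP raises the barrier, counted from the separated molecules, by 2.6 kcal/mol; both barriers are in electronic energy in the gas phase. Next in the order, set against B3LYP-D3(BJ)/def2-SVP, M06-2X/def2-TZVP//B3LYP-D3(BJ)/def2-SVP raises the barrier, counted from the separated molecules, by 6.6 kcal/mol; both barriers are in electronic energy in the gas phase. What about the third level? Set against B3LYP-D3(BJ)/def2-SVP, PBE0-D3(BJ)/def2-TZVP//B3LYP-D3(BJ)/def2-SVP raises the barrier, counted from the separated molecules, by 1.6 kcal/mol; both barriers are in electronic energy in the gas phase. And the fourth? Set against B3LYP-D3(BJ)/def2-SVP, ωB97X-D/6-311+G(d,p)//B3LYP-D3(BJ)/def2-SVP raises the barrier, counted from the separated molecules, by 4.9 kcal/mol; both barriers are in electronic energy in the gas phase. Finally, set against B3LYP-D3(BJ)/def2-SVP, ωB97X-D/def2-TZVP//B3LYP-D3(BJ)/def2-SVP raises the barrier, counted from the separated molecules, by 7.1 kcal/mol; both barriers are in electronic energy in the gas phase.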